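The diene `Cl/[CH:3]=[CH:5]/[CH:2]=[CH2:1]` carries a chlorine on C3, one of its two termini, and ends at the other terminus, C1, in a methylene group. Between them stand the inner carbons C5 and C2, with C5 bonded to C3 and C2 bonded to C1. The dienophile `O=C1NC(=O)[CH:7]=[CH:6]1` is a ring of five atoms: C6, C7, two carbonyl carbons and the nitrogen. Each of C6 and C7 bears one hydrogen and is bonded to one carbonyl carbon, so both of these reacting atoms stand directly next to a carbonyl group. The chlorine is the one group on the diene's reacting atoms, and the two carbonyl groups flank the other pair.

The reaction as drawn is `Cl/[CH:3]=[CH:5]/[CH:2]=[CH2:1].O=C1NC(=O)[CH:7]=[CH:6]1>>O=C1NC(=O)[C@H:7]2[C@H:3](Cl)[CH:5]=[CH:2][CH2:1][C@@H:6]12`. Two bonds form, C1-C6 and C3-C7, and a new ring of six carbons closes. In the same step C2-C5 rises to a double bond, while C1-C2, C5-C3 and C6-C7 each drop to a single bond.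

The same bonds are made on both paths, and the paths go by the names exo and endo. In each, the reacting atoms form a ring of six atoms at the transition state. On the exo path the rest of the dienophile's ring, the ring that holds C6 and C7, points away from the diene's two inner carbons, C2 and C5; on the endo path it points towards them. The products are `O=C1NC(=O)[C@@H:6]2[CH2:1][CH:2]=[CH:5][C@@H:3](Cl)[C@H:7]12` from the exo path and `O=C1NC(=O)[C@H:6]2[CH2:1][CH:2]=[CH:5][C@@H:3](Cl)[C@@H:7]12` from the endo path. They have the same atoms joined in the same order and differ as drawn in the configuration at C6 and C7.

The forecaster reasoned that the endo path would bring the carbonyl carbons close to C2 and C5. It thought that this contact would give a stabilising interaction that the exo path would lack. The forecaster judged that the chlorine on C3 might soften this preference slightly. It reasoned that the carbonyl groups should still dominate. The forecaster expected that the endo path would have the lower barrier of the two. It also guessed how wide the gap between the barriers would be.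

The setting, unless another is named: electronic energy, ωB97M-V/def2-TZVP//B3LYP-D3(BJ)/def2-SVP, the gas phase, with a barrier measured from the separated molecules. The blind forecast that the endo path would have the lower barrier holds: the barrier in electronic energy above the separated molecules at ωB97M-V/def2-TZVP//B3LYP-D3(BJ)/def2-SVP in the gas phase on the endo path, 13.6 kcal/mol, is lower than that on the exo path, 16.3 kcal/mol. In the calculation, the barrier in electronic energy above the separated molecules at ωB97M-V/def2-TZVP//B3LYP-D3(BJ)/def2-SVP in the gas phase of the endo path lies 2.7 kcal/mol below that of the exo path. As for the size of that separation, the blind forecast of 1.7 kcal/mol for the gap by which the endo path would lie below the other, both barriers taken in electronic energy above the separated molecules at ωB97M-V/def2-TZVP//B3LYP-D3(BJ)/def2-SVP in the gas phase, came out 1.0 kcal/mol too small, which counts as a hit. The endo path is favoured over the exo path, of the paths computed.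

Two distances describe each saddle point, those of the bonds being made. On the exo path, C3-C7 at the exo transition state, 2.35 Å, is longer than C1-C6, 2.20 Å. On the endo path, C1-C6 at the endo transition state, 2.18 Å, is shorter than C3-C7, 2.34 Å. The bond orders are of Wiberg's kind, in the IAO basis, at B3LYP-D3(BJ)/def2-SVP. Setting the two saddle points side by side, the two paths are about the same in the C1-C6 distance, the C3-C7 distance, the share of its change in bond order that C1-C6 has made and the share of its change in bond order that C3-C7 has made, all at the transition state. The transition state is early in both paths.

The two products can be compared as well. Between the separated molecules and each product, the reaction energy in electronic energy between the separate, relaxed molecules of the two sides at ωB97M-V/def2-TZVP//B3LYP-D3(BJ)/def2-SVP in the gas phase on the endo path, -45.5 kcal/mol, is higher than that on the exo path, -50.1 kcal/mol. The method behind the optimised geometries gives its own pair of barriers: the barrier in electronic energy above the separated molecules at B3LYP-D3(BJ)/def2-SVP in the gas phase on the exo path, 9.4 kcal/mol, is higher than that on the endo path, 6.6 kcal/mol.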